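Which groups sit at the reacting atoms of `C[C:7](C)=[O+:2][O-:5].CC(C)(C)[SH:6]>>CC(C)(C)[S:6][C:7](C)(C)[O:2][OH:5]`? Two molecules stand on the left. C7 of `CC(C)=[O+][O-]` carries two methyl groups and no hydrogen, and S6 of `CC(C)(C)[SH:6]` carries a tert-butyl group and H6.

As drawn, from left to right, this step is an addition of the S-H bond of a single thiol molecule across a carbonyl oxide, computed in the gas phase.

What is each molecule as drawn? In `C[C:7](C)=[O+:2][O-:5]`, C7 is joined to O2 by a double bond, O2 bears a formal positive charge, and the terminal oxygen O5 bears a formal negative charge. The thiol `CC(C)(C)[SH:6]` is neutral, and H6 is the hydrogen on its sulfur.

What stands on the right? One neutral molecule stands there, `CC(C)(C)[S:6][C:7](C)(C)[O:2][OH:5]`. Its sulfur S6 is a sulfide sulfur between the tert-butyl group and C7, and the same carbon C7 bears a hydroperoxide group that ends in O5 and H6.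

Which bonds are new on the product side? C7-S6 forms, joining the sulfur of the thiol to the carbon of the carbonyl oxide. O5-H6 forms at the terminal oxygen.

Which bonds are gone? S6-H6 breaks, which leaves the sulfur with no hydrogen. C7-O2 drops to a single bond, and the formal charges on O2 and O5 are absent from the product.

Throughout this class two molecules become one; energies, geometries and harmonic frequencies alike come from B3LYP-D3(BJ)/def2-SVP, gas phase; both reaction energies are differences between the separate, relaxed molecules of the two sides, product side less reactant side; each species counts as an ideal gas at 1 atm, 298.15 K; what is called the entropy term is minus the temperature times the change of entropy: plus where entropy is lost, minus where it is gained.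

This step's reaction energy is -38.5 kcal/mol in electronic energy and -20.8 kcal/mol in free energy: a correction of +17.7 kcal/mol.

+13.8 kcal/mol is the entropy term by itself: two freely moving molecules have become one, which trades translation and rotation for vibration; the rest of the correction, +3.9 kcal/mol, is zero-point energy and thermal enthalpy.

Class aside, over 30,148 computed steps in which two molecules become one, none larger than 28 non-hydrogen atoms, the median of the corrections is +18.1 kcal/mol and four in five fall between +16.0 kcal/mol and +19.8 kcal/mol; for a step whose class is not counted, that gives the rule by the count of molecules: electronic reaction energy plus 18.1 kcal/mol, margin 2.1 kcal/mol. That margin comes from the classes counted, most of them cycloadditions, and does not hold for every class: many steps that join two molecules add only about 15 kcal/mol.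

Within the class, over 92 counted steps, the correction has its median at +17.8 kcal/mol; +17.0 kcal/mol to +19.1 kcal/mol holds four of five; this step lies inside that range.

To estimate the reaction energy in free energy of a further step of this class, add 17.8 kcal/mol to its electronic reaction energy and allow a margin of 1.3 kcal/mol (how far that range reaches from its median: at least four in five of the counted steps stay within that margin); both margins are on the correction between the two kinds of energy, neither on the level's own error.

On this step the rule by the count of molecules gives -20.4 kcal/mol against -20.8 kcal/mol computed: 0.4 kcal/mol apart, inside the count's margin of 2.1 kcal/mol.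

The class's rule yields -38.5 kcal/mol plus 17.8 kcal/mol, that is -20.7 kcal/mol, and leaves 0.1 kcal/mol to the computed -20.8 kcal/mol: inside the class's margin of 1.3 kcal/mol; of the two the class's rule lands nearer.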